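How high is the barrier of the step `C[c:4]1[n:3][n:1][n:7](-c2ccccc2-c2cc(F)cc(F)c2)[n:6]1>>C[C:4]#[N+:6][N-:7]c1ccccc1-c1cc(F)cc(F)c1.[N:3]#[N:1]`, and how far does that number differ from one level of theory to another?

Two bonds have to break, C4-N3 and N7-N1, and no bond forms between atoms that were apart. The five-membered ring holds C4, N3, N1, N7 and N6, with the methyl group on C4 and the aryl group on N7. Breaking those two bonds opens the ring and releases N1 and N3 as dinitrogen. C4-N6 stands as a triple bond in the organic product, where N6 carries a formal positive charge and N7 a formal negative one. N1-N3 is the triple bond of dinitrogen. The step drawn here, read from left to right, is a loss of dinitrogen from a 2-substituted tetrazole to a nitrile imine.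

The saddle point and the minima on both sides were optimised at B3LYP-D3(BJ)/def2-SVP in the gas phase, and every other level is a single point on those geometries. Which way does each level shift the barrier, and by how much? What separates the two sides of the step?

Throughout, energies are given in electronic energy at B3LYP-D3(BJ)/def2-SVP in the gas phase and a barrier is counted from the reactant at its lowest located minimum, unless something else is named. The first single point keeps the basis set of the geometry's own level: going from B3LYP-D3(BJ)/def2-SVP to B3LYP/def2-SVP//B3LYP-D3(BJ)/def2-SVP, in electronic energy in the gas phase, moves the barrier, counted from the reactant at its lowest located minimum, by 0.8 kcal/mol: the two values count as about the same. Another functional enters next, with a different basis set: going from B3LYP-D3(BJ)/def2-SVP to M06-2X/6-31G(d)//B3LYP-D3(BJ)/def2-SVP, in electronic energy in the gas phase, raises the barrier, counted from the reactant at its lowest located minimum, by 8.7 kcal/mol. The same functional on a second basis set is the third case: going from B3LYP-D3(BJ)/def2-SVP to M06-2X/def2-TZVP//B3LYP-D3(BJ)/def2-SVP, in electronic energy in the gas phase, raises the barrier, counted from the reactant at its lowest located minimum, by 6.3 kcal/mol. The fourth case returns to the basis set of the geometry's own level under another functional: going from B3LYP-D3(BJ)/def2-SVP to PBE0-D3(BJ)/def2-SVP//B3LYP-D3(BJ)/def2-SVP, in electronic energy in the gas phase, raises the barrier, counted from the reactant at its lowest located minimum, by 8.1 kcal/mol. The fifth pairs yet another functional with the basis set of the third case: going from B3LYP-D3(BJ)/def2-SVP to ωB97X-D/def2-TZVP//B3LYP-D3(BJ)/def2-SVP, in electronic energy in the gas phase, raises the barrier, counted from the reactant at its lowest located minimum, by 8.6 kcal/mol.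

What, then, are the barriers themselves? One set of structures, the saddle point and the minima on both sides as optimised at B3LYP-D3(BJ)/def2-SVP, gives a barrier in electronic energy above the reactant at its lowest located minimum in the gas phase of 35.8 kcal/mol at B3LYP-D3(BJ)/def2-SVP, 35.0 kcal/mol at B3LYP/def2-SVP, 44.5 kcal/mol at M06-2X/6-31G(d), 42.1 kcal/mol at M06-2X/def2-TZVP, 43.9 kcal/mol at PBE0-D3(BJ)/def2-SVP and 44.4 kcal/mol at ωB97X-D/def2-TZVP.

Now the two ends of the step, the tetrazole on the left and the nitrile imine with dinitrogen on the right. The optimised structures give a reaction energy of 18.5 kcal/mol between the separate, relaxed molecules of the two sides, in electronic energy at B3LYP-D3(BJ)/def2-SVP in the gas phase. The first single point has a reaction energy of 13.1 kcal/mol between the separate, relaxed molecules of the two sides, in electronic energy at B3LYP/def2-SVP//B3LYP-D3(BJ)/def2-SVP in the gas phase. The second has a reaction energy of 22.1 kcal/mol between the separate, relaxed molecules of the two sides, in electronic energy at M06-2X/6-31G(d)//B3LYP-D3(BJ)/def2-SVP in the gas phase. The third case comes out with a reaction energy of 14.7 kcal/mol between the separate, relaxed molecules of the two sides, in electronic energy at M06-2X/def2-TZVP//B3LYP-D3(BJ)/def2-SVP in the gas phase. For the fourth, the calculation has a reaction energy of 27.8 kcal/mol between the separate, relaxed molecules of the two sides, in electronic energy at PBE0-D3(BJ)/def2-SVP//B3LYP-D3(BJ)/def2-SVP in the gas phase. The fifth closes the series with a reaction energy of 19.9 kcal/mol between the separate, relaxed molecules of the two sides, in electronic energy at ωB97X-D/def2-TZVP//B3LYP-D3(BJ)/def2-SVP in the gas phase.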